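How high is the barrier of the step `c1ccc([C:6]#[N+:3][S-:9])cc1.C/[CH:5]=[CH:8]\C=O>>C[C@@H:5]1[S:9][N:3]=[C:6](c2ccccc2)[C@@H:8]1C=O`, how long are C6-C8 and S9-C5 at its transition state, and what does that transition state look like?

The forecaster could see the structures, the bonds that change, the level, the medium and what was asked, and it could see no number of the calculation. As drawn, from left to right, this step is a 1,3-dipolar cycloaddition of a nitrile sulfide to an alkene. Partner A is `[S-:9][N+:3]#[C:6]c1ccccc1`, which bears N3, C6 and S9, and partner B is `C/[CH:5]=[CH:8]\C=O`, which bears C5 and C8. In partner A the chain runs from C6, which carries the phenyl group, through N3 to the terminal S9. C6-N3 is drawn as a triple bond, with a positive charge on N3 and a negative charge on S9. In partner B, C5 carries the methyl group, C8 carries the formyl group, and C8-C5 is the double bond. Two bonds form, C6-C8 and S9-C5. The product is a five-membered ring of one sulfur, one nitrogen and three carbons, with the phenyl, methyl and formyl groups on its carbons.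

The forecaster reasoned that partner A should act as the donor and partner B as the acceptor. It reasoned that the large sulfur S9 should attack C5 as the electrophilic site. The forecaster expected a long S9-C5 contact at the transition state because a sulfur-carbon bond should be intrinsically long. It expected C6-C8 to be somewhat longer. The forecaster reasoned that a reactive dipole meeting an activated alkene should lower the barrier. The forecaster judged that the methyl group facing the sulfur and the phenyl group passing the formyl group should cost some energy. It expected that counting from the complex of the two partners should add a little more. The forecaster expected an early transition state with long forming bonds and a still nearly linear dipole because it reasoned that the reaction should be strongly exothermic.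

How far apart are the reacting atoms at the saddle point? The path has a single stage. For the carbon-carbon contact the optimised structure has a C6-C8 distance of 2.30 Å at the transition state. The forecast of 2.45 Å for C6-C8 was 0.15 Å too long, which counts as a hit. The other forming bond shows an S9-C5 distance of 2.48 Å; the forecast of 2.40 Å for S9-C5 was 0.08 Å too short, which counts as a hit. However, the guess that C6-C8 would be the longer of the two contacts does not hold. In the closed ring the two contacts stand at a C6-C8 distance of 1.53 Å at the product end of the path and an S9-C5 distance of 1.86 Å.

Bond orders are Wiberg bond orders in the IAO basis and charges are IAO charges, at B3LYP-D3(BJ)/def2-SVP. How far have the bonds come at the saddle point? The forming bonds show a C6-C8 bond order of 0.26 at the transition state and an S9-C5 bond order of 0.39. Along each bond's own course, C6-C8 has made 27% of its change in bond order, while S9-C5 has made 42% of its change in bond order. The pair of forming bonds carries a synchronicity of 0.78 at the transition state. C6-N3 is drawn triple in partner A and double in the product, and C8-C5 is drawn double in partner B and single in the product. The saddle point has a C6-N3 bond order of 2.16 at the transition state and a C8-C5 bond order of 1.45. On average the two forming bonds stand at 34% of their change in bond order. On the look of the saddle point, the blind forecast that the transition state would be early holds: this is an early transition state.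

That leaves the energies. For these, here the level is ωB97M-V/def2-TZVP//B3LYP-D3(BJ)/def2-SVP in the gas phase, energies are told in electronic energy and a barrier is measured from the complex of the two partners, save where something else is named. The whole step comes out at a reaction energy of -38.4 kcal/mol in electronic energy between the minima at the two ends of the path at ωB97M-V/def2-TZVP//B3LYP-D3(BJ)/def2-SVP in the gas phase. The climb comes out as a 15.4 kcal/mol barrier in electronic energy above the complex of the two partners at ωB97M-V/def2-TZVP//B3LYP-D3(BJ)/def2-SVP in the gas phase. The blind forecast of 12.0 kcal/mol for the barrier in electronic energy above the complex of the two partners at ωB97M-V/def2-TZVP//B3LYP-D3(BJ)/def2-SVP in the gas phase was 3.4 kcal/mol too low.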